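A: Start with `CC[C@@:6]1(CC(=O)OC)[CH2:1][C:3](=O)[O:5]1`. The ring of this molecule has four atoms. C6 carries an ethyl group and a methylene that leads on to a methyl ester group, and it is bonded to O5 and to C1. C1 is a plain ring methylene, and C3 is the ring's carbonyl carbon, bonded to C1 and to O5.

B: So the side chains on C6 are all that the ring carries, apart from the carbonyl oxygen on C3?

A: Yes. The ester group stands one methylene away from C6, outside the ring.

B: Which ring bonds can go?

A: There are two pairs, one for each path. The first path is `CC[C@@:6]1(CC(=O)OC)[CH2:1][C:3](=O)[O:5]1>>CC[C:6](CC(=O)OC)=[O:5].O=[C:3]=[CH2:1]`, the loss of a ketene. On that path C1-C6 and O5-C3 break. On the same path C1-C3 rises to a double bond and C6-O5 rises to a double bond. It leaves `CCC(=O)CC(=O)OC` beside `C=C=O`. The second path is `CC[C@@:6]1(CC(=O)OC)[CH2:1][C:3](=O)[O:5]1>>CC[C:6](CC(=O)OC)=[CH2:1].O=[C:3]=[O:5]`, the loss of carbon dioxide. On that path C1-C3 and C6-O5 break, while C1-C6 rises to a double bond and O5-C3 rises to a double bond. It leaves `C=C(CC)CC(=O)OC` beside `O=C=O`.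

B: What would one expect from these structures alone?

A: The forecaster reasoned that C6 would carry positive character well on the carbon dioxide path. It reasoned that the ethyl group and the alkyl chain on C6 would help there. The forecaster thought that carbon dioxide would be a very stable product. The forecaster judged that O5-C3 would be costly to stretch on the ketene path. It thought that ketene would be far less stable than carbon dioxide. The forecaster expected that the loss of carbon dioxide path would have the lower barrier. It guessed a definite size for the gap as well. For the energies, the level is ωB97M-V/def2-TZVP//B3LYP-D3(BJ)/def2-SVP in the gas phase and the energies are given in electronic energy, unless something else is named; a barrier is counted from the reactant at its lowest located minimum. Concerning the two barriers, the blind forecast that the loss of carbon dioxide path would have the lower barrier holds: the barrier in electronic energy above the reactant at its lowest located minimum at ωB97M-V/def2-TZVP//B3LYP-D3(BJ)/def2-SVP in the gas phase on the loss of carbon dioxide path, 40.7 kcal/mol, is lower than that on the loss of a ketene path, 56.5 kcal/mol. The blind forecast of 18.0 kcal/mol for the gap by which the loss of carbon dioxide path would lie below the other, both barriers taken in electronic energy above the reactant at its lowest located minimum at ωB97M-V/def2-TZVP//B3LYP-D3(BJ)/def2-SVP in the gas phase, came out 2.2 kcal/mol too large.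

B: How wide is the gap, then?

A: The barrier in electronic energy above the reactant at its lowest located minimum at ωB97M-V/def2-TZVP//B3LYP-D3(BJ)/def2-SVP in the gas phase of the loss of carbon dioxide path lies 15.8 kcal/mol below that of the loss of a ketene path. The loss of carbon dioxide path is favoured over the loss of a ketene path, of the paths computed.

B: And with the functional of the geometries alone?

A: There the barrier in electronic energy above the reactant at its lowest located minimum at B3LYP-D3(BJ)/def2-SVP in the gas phase on the loss of carbon dioxide path, 35.1 kcal/mol, is lower than that on the loss of a ketene path, 51.1 kcal/mol.

B: What about the two sides of each reaction, relaxed and apart?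

A: Here the reaction energy in electronic energy between the separate, relaxed molecules of the two sides at ωB97M-V/def2-TZVP//B3LYP-D3(BJ)/def2-SVP in the gas phase on the loss of carbon dioxide path, -4.1 kcal/mol, is lower than that on the loss of a ketene path, 30.4 kcal/mol.

B: Now the saddle points themselves. What do they look like?

A: For the charges further on, by bond order is meant the Wiberg bond order in the IAO basis, by charge the IAO charge, at B3LYP-D3(BJ)/def2-SVP. The transition state is central in both paths. On the loss of a ketene the optimised structure has lengths of 2.33 Å for C1-C6 and 1.67 Å for O5-C3 at the transition state of the loss of a ketene path. On the loss of carbon dioxide the saddle point shows lengths of 1.75 Å for C1-C3 and 2.22 Å for C6-O5 at the transition state of the loss of carbon dioxide path. C6-O5 is further along than C1-C3 at the transition state of the loss of carbon dioxide path.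

B: Where does the charge sit at these two saddle points?

A: For the ring oxygen, the charge on O5 at the transition state of the loss of carbon dioxide path, -0.55 e, is more negative than that at the transition state of the loss of a ketene path, -0.38 e. At the ring methylene, the charge on C1 at the transition state of the loss of carbon dioxide path, -0.38 e, is more positive than that at the transition state of the loss of a ketene path, -0.48 e. At the ring carbon that bears the ethyl group, the charge on C6 at the transition state of the loss of carbon dioxide path, 0.27 e, is more negative than that at the transition state of the loss of a ketene path, 0.38 e.

B: And the carbonyl carbon of the ring?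

A: The charge on C3 at the transition state of the loss of a ketene path, 0.46 e, is more negative than that at the transition state of the loss of carbon dioxide path, 0.57 e.

B: Does the charge on C3 at the transition state go along with the barrier in this pair?

A: In this pair the lower barrier in electronic energy above the reactant at its lowest located minimum at ωB97M-V/def2-TZVP//B3LYP-D3(BJ)/def2-SVP in the gas phase goes with the more positive charge on C3 at the transition state.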